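I start with what is drawn: `CC(=O)O[C@H:2](C)/[CH:8]=[CH:1]\[CH:3]=[CH2:5]>>CC(=O)O/[C:2](C)=[CH:8]\[CH:1]=[CH:3]/[CH3:5]`. C2 carries a methyl group, the oxygen of the acetate group and H2. Next to it stands C8, joined by a double bond to C1. C1 is bonded to C3, and C3 holds a double bond to the terminal methylene C5. One molecule goes in, one molecule comes out.

Now the bond changes. H2-C2 breaks. H2-C5 forms, which turns the methylene end into a methyl group. C2-C8 rises to a double bond. C8-C1 drops to a single bond. C1-C3 rises to a double bond. C3-C5 drops to a single bond. The hydrogen travels from one end of the five-carbon chain to the other, and the acetate oxygen ends up on a double-bonded carbon.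

How high is the saddle point for this? And which number do I mean when I say barrier? I fix the convention now: energies are given in electronic energy at ωB97M-V/def2-TZVP//B3LYP-D3(BJ)/def2-SVP in the gas phase, unless something else is named, and a barrier is counted from the reactant at its lowest located minimum.

For the hydrogen shift the calculation finds a barrier of 40.8 kcal/mol in electronic energy above the reactant at its lowest located minimum at ωB97M-V/def2-TZVP//B3LYP-D3(BJ)/def2-SVP in the gas phase. That is my reference value.

What does the kind of energy do to it? I go one kind at a time. With the vibrational ground level included I get a barrier of 37.7 kcal/mol in electronic energy with zero-point energy above the reactant at its lowest located minimum at ωB97M-V/def2-TZVP//B3LYP-D3(BJ)/def2-SVP in the gas phase. Next the enthalpy. The enthalpy of activation is the difference in heat content between the saddle point and the starting minimum, thermal terms included. Here going from electronic energy to enthalpy at B3LYP-D3(BJ)/def2-SVP in the gas phase lowers the barrier, counted from the reactant at its lowest located minimum, by 3.9 kcal/mol. The free energy comes next, and the computed result is a barrier of 39.6 kcal/mol in free energy (harmonic, 1 atm) above the reactant at its lowest located minimum at ωB97M-V/def2-TZVP//B3LYP-D3(BJ)/def2-SVP in the gas phase. How are the low modes handled? With the other treatment the same saddle point shows a barrier of 38.9 kcal/mol in free energy (low modes after Grimme, 1 atm) above the reactant at its lowest located minimum at ωB97M-V/def2-TZVP//B3LYP-D3(BJ)/def2-SVP in the gas phase. What about the standard state? Changing it leaves me with a barrier of 38.9 kcal/mol in free energy (low modes after Grimme, 1 M) above the reactant at its lowest located minimum at ωB97M-V/def2-TZVP//B3LYP-D3(BJ)/def2-SVP in the gas phase.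

One question is left: from where do I count? The path itself ends in a minimum of its own on the reactant side, and from there the step has a barrier of 37.6 kcal/mol in electronic energy above the minimum at the reactant end of the path at ωB97M-V/def2-TZVP//B3LYP-D3(BJ)/def2-SVP in the gas phase.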